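The forecaster had before it the two drawn reactants, the drawn product, the bonds that change, and the method by which the step would be treated. It had no energy, no length and no bond order. In the naming used below, partner A is `[CH2:1]=[CH:9][C:5](=[O:6])C(C)C`, which bears C1, C5, O6 and C9, and partner B is `[CH:7]1=[CH:8]C1`, which bears C7 and C8. The whole step is `CC(C)[C:5]([CH:9]=[CH2:1])=[O:6].C1[CH:8]=[CH:7]1>>CC(C)[C:5]1=[CH:9][CH2:1][C@H:8]2C[C@H:7]2[O:6]1`. As drawn, C1-C8 forms and O6-C7 forms, and a six-membered ring containing oxygen is closed onto the three-membered ring. Within partner A, C1-C9 drops to a single bond, C5-O6 drops to a single bond, and C9-C5 rises to a double bond. Within partner B, C8-C7 drops to a single bond. The reacting atoms form a ring of six atoms at the saddle point, and the path treated is the exo one.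

From these structures the forecaster reasoned that the step should release a great deal of energy. It reasoned that the double bond of the three-membered ring would be relieved on becoming single, and that two sigma bonds and an enol ether would be obtained in exchange for the two double bonds of partner A. On those grounds the forecaster expected the saddle point to lie toward the reactant side, with both new bonds still long. The forecaster thought the carbon end of partner A would pair readily with a ring carbon, so that the carbon-carbon contact should be the closer of the two. The forecaster judged the oxygen to be a poorer bond former at long range, and expected the carbon-oxygen distance to be noticeably greater. For the barrier, the forecaster argued that a reactive ring alkene should keep it down, while it thought that the lack of any activating substituent on partner B and the exo geometry would add something back.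

The geometry of the optimised saddle point comes first. For the carbon-carbon contact the optimised structure has C1-C8 measuring 2.16 Å at the transition state, against C1-C8 measuring 1.52 Å at the product end of the path. The blind forecast of 2.15 Å for C1-C8 at the transition state was 0.01 Å too short, which counts as a hit. The carbon-oxygen contact appears as O6-C7 measuring 2.24 Å, against O6-C7 measuring 1.40 Å at the product end of the path. On this second distance, the blind forecast of 2.40 Å for O6-C7 at the transition state was 0.16 Å too long.

How far the electronic reorganisation has gone is a separate question from the distances. A convention is needed for it: by bond order is meant the Wiberg bond order in the IAO basis, by charge the IAO charge, at B3LYP-D3(BJ)/def2-SVP. For the bonds being made, C1-C8 stands at 34% of its change in bond order at the transition state, and O6-C7 stands at 22% of its change in bond order. The bonds that change only in order show a bond order of 1.55 for C1-C9, a bond order of 1.59 for C5-O6 and a bond order of 1.56 for C8-C7, and the calculation assigns a bond order of 1.23 for C9-C5. On average the two forming bonds stand at 28% of their change in bond order. Concerning the position of the saddle point along the path, the blind forecast that the transition state would be early holds: this is an early transition state.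

The energies remain. Their convention is as follows: the level is ωB97X-D/def2-TZVP//B3LYP-D3(BJ)/def2-SVP in the gas phase and the energies are given in electronic energy, unless something else is named; a barrier is counted from the complex of the two partners. Across the whole step the computed path has a reaction energy in electronic energy between the minima at the two ends of the path at ωB97X-D/def2-TZVP//B3LYP-D3(BJ)/def2-SVP in the gas phase that comes to -52.2 kcal/mol. The climb to the saddle point is a barrier in electronic energy above the complex of the two partners at ωB97X-D/def2-TZVP//B3LYP-D3(BJ)/def2-SVP in the gas phase that comes to 19.7 kcal/mol. Set against that value, the blind forecast of 17.0 kcal/mol for the barrier in electronic energy above the complex of the two partners at ωB97X-D/def2-TZVP//B3LYP-D3(BJ)/def2-SVP in the gas phase was 2.7 kcal/mol too low.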